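`COc1ccc([B:3](C)[CH2:9][C:5]#[N:7])cc1`

Start with what the drawing can vouch for: B3 carries a methyl group, a para-methoxyphenyl ring and the methylene carbon C9, and C9 is joined to the cyano group, with C5 triple-bonded to N7. The step as drawn is `COc1ccc([B:3](C)[CH2:9][C:5]#[N:7])cc1>>COc1ccc([B:3](C)[N:7]=[C:5]=[CH2:9])cc1`. As drawn, from left to right, this step is a 1,3 shift of boron from carbon to nitrogen in alpha-boryl nitriles. What must change? B3-N7 forms and B3-C9 breaks. C9-C5 rises to a double bond, and C5-N7 is drawn double on the product side.

What would the structures alone suggest? The forecaster reasoned that the vacant orbital on boron would accept the nitrogen lone pair as the nitrile bends toward it. It expected the aryl ring to raise the barrier by donating into that orbital. The forecaster reasoned that converting the nitrile would cost energy and that the new boron-nitrogen bond would outweigh that cost. The step should then run slightly downhill.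

Before any height can be trusted, the terms of the count must be fixed. Unless something else is named, barriers are counted from the reactant at its lowest located minimum and given in electronic energy, in the gas phase, at ωB97M-V/def2-TZVP//B3LYP-D3(BJ)/def2-SVP. For the bare climb, the calculation gives a barrier of 28.9 kcal/mol at ωB97M-V/def2-TZVP//B3LYP-D3(BJ)/def2-SVP in the gas phase, in electronic energy, above the reactant at its lowest located minimum. The blind forecast of 24.0 kcal/mol for the barrier in electronic energy above the reactant at its lowest located minimum at ωB97M-V/def2-TZVP//B3LYP-D3(BJ)/def2-SVP in the gas phase was 4.9 kcal/mol too low.

But which kind of energy is meant? With vibrations in the count, the saddle point stands at a barrier of 27.8 kcal/mol at ωB97M-V/def2-TZVP//B3LYP-D3(BJ)/def2-SVP in the gas phase, in electronic energy with zero-point energy, above the reactant at its lowest located minimum. Next comes a barrier of 27.3 kcal/mol at ωB97M-V/def2-TZVP//B3LYP-D3(BJ)/def2-SVP in the gas phase, in enthalpy, above the reactant at its lowest located minimum. Free energy brings a barrier of 29.4 kcal/mol at ωB97M-V/def2-TZVP//B3LYP-D3(BJ)/def2-SVP in the gas phase, in free energy (harmonic, 1 atm), above the reactant at its lowest located minimum. Does that step matter on the geometry level as well? At B3LYP-D3(BJ)/def2-SVP in the gas phase, free energy (harmonic, 1 atm) in place of electronic energy moves the barrier, counted from the reactant at its lowest located minimum, by 0.5 kcal/mol: the two values count as about the same.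

The harmonic picture of soft vibrations invites its own doubt. The treatment of low modes after Grimme gives each vibration an entropy between that of a harmonic oscillator and that of a free rotor, closer to the rotor the softer the vibration, while zero-point energy and enthalpy stay harmonic. That treatment yields a barrier of 28.7 kcal/mol at ωB97M-V/def2-TZVP//B3LYP-D3(BJ)/def2-SVP in the gas phase, in free energy (low modes after Grimme, 1 atm), above the reactant at its lowest located minimum. What of the standard state? The harmonic count shows a barrier of 29.4 kcal/mol at ωB97M-V/def2-TZVP//B3LYP-D3(BJ)/def2-SVP in the gas phase, in free energy (harmonic, 1 M), above the reactant at its lowest located minimum. The Grimme count shows a barrier of 28.7 kcal/mol at ωB97M-V/def2-TZVP//B3LYP-D3(BJ)/def2-SVP in the gas phase, in free energy (low modes after Grimme, 1 M), above the reactant at its lowest located minimum.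

One question remains about the zero: from which minimum is the climb taken? The path has its own reactant end, and from there the calculation has a barrier of 28.8 kcal/mol at ωB97M-V/def2-TZVP//B3LYP-D3(BJ)/def2-SVP in the gas phase, in electronic energy, above the minimum at the reactant end of the path.

Where does the step lead? The path has a 0.6 kcal/mol reaction energy at ωB97M-V/def2-TZVP//B3LYP-D3(BJ)/def2-SVP in the gas phase, in electronic energy, between the minima at the two ends of the path. A further count brings a 0.7 kcal/mol reaction energy at ωB97M-V/def2-TZVP//B3LYP-D3(BJ)/def2-SVP in the gas phase, in electronic energy, between the reactant and the product, each at its lowest located minimum. The geometry level has a -6.2 kcal/mol reaction energy at B3LYP-D3(BJ)/def2-SVP in the gas phase, in electronic energy, between the minima at the two ends of the path. The blind forecast of -3.0 kcal/mol for the reaction energy in electronic energy between the reactant and the product, each at its lowest located minimum at ωB97M-V/def2-TZVP//B3LYP-D3(BJ)/def2-SVP in the gas phase was 3.7 kcal/mol too low.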